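At the reacting atoms of `C[C:3]1=[CH:7][C:5]2(C)C(=O)C[C:4]12N>>C[C:3]1=[C:4](N)CC(=O)[C:5](C)=[CH:7]1`, C4 bears an amino group, C3 and C5 each bear a methyl group, and C7 bears a hydrogen. Right beside them, C5 is bonded to the ketone carbonyl carbon and C4 to a methylene carbon, and that methylene carbon is the carbonyl carbon's other neighbour in the ring. In this step a carbon-carbon bond breaks, two carbon-carbon single bonds become double bonds and a carbon-carbon double bond becomes a single bond; the steps of its class, steps that start from one molecule, taken from a public data set and computed anew, all share this pattern of bonds between the same elements. In the steps of one class the same bonds change and the same ones share an atom; the members have at most 10 non-hydrogen atoms.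

The reactant is a bicycle with six ring carbons: two four-membered rings fused along the C4-C5 bond. One ring runs through C3, C7, C5 and C4 and holds the C3-C7 double bond. The other runs through C5, the carbonyl carbon, the methylene carbon and C4, and it holds the ketone. Neither C4 nor C5 carries a hydrogen: each has four bonds to non-hydrogen atoms, three of them ring bonds. C5 stands directly beside the carbonyl carbon, while the methylene carbon separates C4 from it.

In this step C4-C5, the bond shared by the two rings, breaks. C4-C3 rises to a double bond, C3-C7 drops to a single bond, and C5-C7 rises to a double bond. At the saddle point the reacting atoms C3, C4, C5 and C7 form a ring of four atoms. The product has one six-membered ring in place of the two four-membered rings. On the new C4-C3 double bond, C4 bears the amino group and C3 the methyl group; on the new C5-C7 double bond, C5 bears the methyl group and C7 the hydrogen.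

In this class one molecule passes through the saddle point; its barriers here are measured from the minimum at the reactant end of the path, at B3LYP-D3(BJ)/def2-SVP, on that level's own geometries and harmonic frequencies, the gas ideal at 1 atm, 298.15 K. A Gibbs free energy of activation adds to the electronic barrier the changes in zero-point energy, thermal enthalpy and, times minus the temperature, entropy. For this step the calculation gives 11.6 kcal/mol in electronic energy and 11.3 kcal/mol in free energy: its correction is -0.3 kcal/mol. Counted over 35 of the class's steps, the correction has a median of -1.6 kcal/mol; the middle four fifths reach from -2.6 kcal/mol to -1.0 kcal/mol; the step told here lies over that range. On a further step of the class take 1.6 kcal/mol off the electronic barrier and keep a margin of 1.0 kcal/mol: that held in at least four of five counted steps. Checked on this step itself: 10.0 kcal/mol from the rule, 11.3 kcal/mol from the calculation, a distance of 1.3 kcal/mol, outside the margin.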